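Let us start with what stands on the board. The first molecule, `CC[C:4]#[N+:2][O-:7]`, has an ethyl group on C4, then a triple bond from C4 to N2, which carries a formal positive charge, and O7 at the end with a formal negative charge. The second, `CN(C)/[CH:3]=[CH:8]/C#N`, is an alkene. C3 bears a dimethylamino group and C8 bears a cyano group, and the two groups are drawn trans across the double bond.

Now we draw the product, `CC[C:4]1=[N:2][O:7][C@H:8](C#N)[C@H:3]1N(C)C`. Two bonds form: C4-C3 is a new bond, and O7-C8 is a new bond. In the drawing C4-N2 drops to a double bond, and C3-C8 drops to a single bond. The product holds a ring of five atoms, with the ethyl group still on C4, the dimethylamino group on C3 and the cyano group on C8, next to the ring oxygen. At the saddle point the reacting atoms form a ring of five atoms as well.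

The saddle point and the minima on both sides are optimised at B3LYP-D3(BJ)/def2-SVP in the gas phase, and every other level is applied to those structures unchanged. What do we want to know? How high is the barrier at the level that gave the structures? What does each of the other levels make of the same structures? And how far does each stand from the starting number?

Before any energy goes on the board we fix our convention: barriers are counted from the separated molecules; unless something else is named they are given in electronic energy, in the gas phase, at B3LYP-D3(BJ)/def2-SVP.

For the barriers we ask for the whole row at once, and in the calculation, keeping the structures of the saddle point and of the minima on both sides as B3LYP-D3(BJ)/def2-SVP gave them, the barrier in electronic energy above the separated molecules in the gas phase is 17.2 kcal/mol at B3LYP-D3(BJ)/def2-SVP, 22.9 kcal/mol at M06-2X/6-311+G(d,p), 25.6 kcal/mol at M06-2X/def2-TZVP, 17.3 kcal/mol at PBE0-D3(BJ)/def2-SVP, 19.9 kcal/mol at PBE0-D3(BJ)/def2-TZVP and 21.7 kcal/mol at ωB97M-V/def2-TZVP.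

Next we write the reaction energies in a column of their own. The level of the structures yields a -25.4 kcal/mol reaction energy in electronic energy between the separate, relaxed molecules of the two sides at B3LYP-D3(BJ)/def2-SVP in the gas phase. Beneath it we note a -32.3 kcal/mol reaction energy in electronic energy between the separate, relaxed molecules of the two sides at M06-2X/6-311+G(d,p)//B3LYP-D3(BJ)/def2-SVP in the gas phase. Then comes a -29.2 kcal/mol reaction energy in electronic energy between the separate, relaxed molecules of the two sides at M06-2X/def2-TZVP//B3LYP-D3(BJ)/def2-SVP in the gas phase. The fourth entry is a -31.0 kcal/mol reaction energy in electronic energy between the separate, relaxed molecules of the two sides at PBE0-D3(BJ)/def2-SVP//B3LYP-D3(BJ)/def2-SVP in the gas phase. After that we have a -28.8 kcal/mol reaction energy in electronic energy between the separate, relaxed molecules of the two sides at PBE0-D3(BJ)/def2-TZVP//B3LYP-D3(BJ)/def2-SVP in the gas phase. The column closes with a -34.4 kcal/mol reaction energy in electronic energy between the separate, relaxed molecules of the two sides at ωB97M-V/def2-TZVP//B3LYP-D3(BJ)/def2-SVP in the gas phase.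

Now the shifts of the barrier, in the same order of levels. Going from B3LYP-D3(BJ)/def2-SVP to M06-2X/6-311+G(d,p)//B3LYP-D3(BJ)/def2-SVP, in electronic energy in the gas phase, raises the barrier, counted from the separated molecules, by 5.7 kcal/mol. Going from B3LYP-D3(BJ)/def2-SVP to M06-2X/def2-TZVP//B3LYP-D3(BJ)/def2-SVP, in electronic energy in the gas phase, raises the barrier, counted from the separated molecules, by 8.4 kcal/mol. Going from B3LYP-D3(BJ)/def2-SVP to PBE0-D3(BJ)/def2-SVP//B3LYP-D3(BJ)/def2-SVP, in electronic energy in the gas phase, moves the barrier, counted from the separated molecules, by 0.1 kcal/mol, which counts as about the same. Going from B3LYP-D3(BJ)/def2-SVP to PBE0-D3(BJ)/def2-TZVP//B3LYP-D3(BJ)/def2-SVP, in electronic energy in the gas phase, raises the barrier, counted from the separated molecules, by 2.7 kcal/mol. Going from B3LYP-D3(BJ)/def2-SVP to ωB97M-V/def2-TZVP//B3LYP-D3(BJ)/def2-SVP, in electronic energy in the gas phase, raises the barrier, counted from the separated molecules, by 4.5 kcal/mol.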